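What barrier does this step have in each of two kinds of calculation, and what do I allow for on a next step of its class?

Let us begin with the groups as drawn, on and next to the reacting atoms: `C[S@:4](=[O:3])[C:2](C)(c1ccc(C(F)(F)F)cc1)[CH3:6]>>C[S:4][OH:3].C[C:2](c1ccc(C(F)(F)F)cc1)=[CH2:6]`. As drawn, from left to right, this step is a sulfoxide syn elimination.

The reactant is a sulfoxide. Sulfur S4 carries O3, a methyl group and C2, and it is drawn as a stereocentre. C2 is a quaternary carbon: beside S4 it bears a methyl group, the methyl carbon C6 and a benzene ring, and that ring has a trifluoromethyl group para to C2. H6 is one of the three hydrogens on C6. The reacting ends are O3 and H6: O3 is bonded to S4, H6 is bonded to C6, and S4 and C6 are both joined to C2.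

In this step H6 passes from C6 to O3: the H6-C6 bond breaks and the H6-O3 bond forms. In the same step the C2-S4 bond breaks, and the molecule parts into two fragments. C6-C2 rises to a double bond, and S4-O3 drops to a single bond. One fragment is `C[S:4][OH:3]`, in which S4 now bears only the methyl group and O3, and O3 bears the former H6. The other is the alkene `[CH2:6]=[C:2](C)c1ccc(C(F)(F)F)cc1`, with C6 as its methylene end.

The geometries come from B3LYP-D3(BJ)/def2-SVP; the barriers, electronic energies in the gas phase, count from the reactant at its lowest located minimum. This step's barrier is 19.8 kcal/mol at B3LYP-D3(BJ)/def2-SVP and 26.8 kcal/mol at B3LYP-D3(BJ)/def2-TZVP: it moves by +7.0 kcal/mol. For that change the class's median is +6.1 kcal/mol over 121 steps computed alike; eight of ten lie between +5.0 kcal/mol and +7.2 kcal/mol; this step lies inside that span. Take what B3LYP-D3(BJ)/def2-SVP gives for the barrier of a next step computed alike, add the class's median, and the result estimates the B3LYP-D3(BJ)/def2-TZVP barrier within an allowance of 1.1 kcal/mol: eight of ten or more of the steps counted came within the allowance. Taken as it is, this step's barrier at B3LYP-D3(BJ)/def2-SVP misses the one at B3LYP-D3(BJ)/def2-TZVP by 7.0 kcal/mol; with the median added it reads 25.9 kcal/mol and misses by 0.9 kcal/mol: within the allowance. This step belongs to the 121 steps counted. On the same geometries the more reliable ωB97M-V/def2-TZVP gives this step a barrier of 34.4 kcal/mol.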